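`c1ccc([C:2]#[N+:5][S-:3])cc1.C1CC1[C:9]#[CH:1]`

Begin with what does not vary. Both reactions start from the same molecule, `[S-:3][N+:5]#[C:2]c1ccccc1`: a benzene ring carrying C2, C2 triple-bonded to N5, and S3 attached to N5, with a formal plus charge on N5 and a formal minus charge on S3. Both use a terminal alkyne, in which C9 and C1 are joined by a triple bond and C1 carries the hydrogen. In both, two bonds form, C2-C9 and S3-C1, and the product holds a five-membered ring of C2, N5, S3, C1 and C9. The cyclopropyl member is drawn as `c1ccc([C:2]#[N+:5][S-:3])cc1.C1CC1[C:9]#[CH:1]>>c1ccc(-[c:2]2[n:5][s:3][cH:1][c:9]2C2CC2)cc1`, the methoxymethyl member as `c1ccc([C:2]#[N+:5][S-:3])cc1.COC[C:9]#[CH:1]>>COC[c:9]1[c:2](-c2ccccc2)[n:5][s:3][cH:1]1`.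

One thing differs: the group on C9. In one reaction it is a cyclopropyl ring; in the other, a methylene joined through oxygen to a methyl group. The change sits directly on an atom that gains a bond. What has to be known? Does the barrier respond to this change at all, and in which direction? Does the bond at C9 respond, or the bond at the other alkyne carbon, or neither? Does the charge on C9 respond? The drawing answers none of these.

Start with the barrier, the one number that can show whether there is anything to explain. Here the level is ωB97M-V/def2-TZVP//B3LYP-D3(BJ)/def2-SVP in the gas phase, energies are told in electronic energy and a barrier is measured from the separated molecules, save where something else is named. From the methoxymethyl member to the cyclopropyl member the barrier in electronic energy above the separated molecules at ωB97M-V/def2-TZVP//B3LYP-D3(BJ)/def2-SVP in the gas phase goes up by 1.4 kcal/mol, from 10.8 kcal/mol to 12.2 kcal/mol.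

A barrier is one number for a whole step, and the bonds still have to be looked at one at a time. By bond order is meant the Wiberg bond order in the IAO basis, by charge the IAO charge, at B3LYP-D3(BJ)/def2-SVP. The group stands on C9, and the bond to ask about next is C2-C9, with S3-C1 beside it as the measure. Does C2-C9 stay in step with S3-C1 in each member? S3-C1 and C2-C9 are about equally far along at the transition state of the methoxymethyl member, and S3-C1 and C2-C9 are about equally far along at the transition state of the cyclopropyl member. Where on the path does each saddle point stand? The transition state is early in both members.

A careful reader now wants the two members set side by side, atom by atom. The two members are about the same in the share of its change in bond order that C2-C9 has made, the share of its change in bond order that S3-C1 has made, the charge on C2, the charge on S3 and the charge on C1, all at the transition state. One reacting atom remains open: C9, the carrier of the varied group. What charge does it have? The charge on C9 at the transition state of the methoxymethyl member, -0.10 e, is more negative than that at the transition state of the cyclopropyl member, -0.07 e.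

Where does each step end, once the ring has closed? The reaction energy in electronic energy between the separate, relaxed molecules of the two sides at ωB97M-V/def2-TZVP//B3LYP-D3(BJ)/def2-SVP in the gas phase for the methoxymethyl member, -87.1 kcal/mol, is lower than that for the cyclopropyl member, -84.6 kcal/mol.

One check remains, from the calculation that supplied the geometries. The barrier in electronic energy above the separated molecules at B3LYP-D3(BJ)/def2-SVP in the gas phase for the cyclopropyl member, 8.8 kcal/mol, is higher than that for the methoxymethyl member, 7.1 kcal/mol.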